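`COc1ccccc1[C@H:7]1[O:2][C:4](=O)[C:5]1(C)C`

A: The four-membered ring holds C7, O2, C4 and C5. C7 carries one hydrogen and an aryl ring with a methoxy group ortho to the point of attachment. C5 carries two methyl groups. C4 is the carbonyl carbon, and O2 is the ring oxygen between C4 and C7.

B: And what happens to that ring?

A: The step as drawn is `COc1ccccc1[C@H:7]1[O:2][C:4](=O)[C:5]1(C)C>>COc1ccccc1[CH:7]=[C:5](C)C.O=[C:4]=[O:2]`. As drawn, from left to right, this step is a loss of carbon dioxide from a beta-lactone ([2+2] cycloreversion to an alkene).

B: So C5-C4 breaks and C7-O2 breaks, while C5-C7 rises to a double bond and O2-C4 rises to a double bond. How high is the saddle point on the way there, and how far does that figure move with the kind of energy, the level and the medium?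

A: What follows is electronic energy at ωB97M-V/def2-TZVP on geometries from B3LYP-D3(BJ)/def2-SVP in the gas phase wherever nothing else is named, with each barrier counted from the reactant at its lowest located minimum. The calculation finds a barrier in electronic energy above the reactant at its lowest located minimum at ωB97M-V/def2-TZVP//B3LYP-D3(BJ)/def2-SVP in the gas phase that comes to 44.0 kcal/mol.

B: And with zero-point energy?

A: That saddle point then has a barrier in electronic energy with zero-point energy above the reactant at its lowest located minimum at ωB97M-V/def2-TZVP//B3LYP-D3(BJ)/def2-SVP in the gas phase that comes to 41.6 kcal/mol.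

B: Enthalpy?

A: The step shows a barrier in enthalpy above the reactant at its lowest located minimum at ωB97M-V/def2-TZVP//B3LYP-D3(BJ)/def2-SVP in the gas phase that comes to 42.0 kcal/mol.

B: Free energy?

A: The harmonic treatment gives a barrier in free energy (harmonic, 1 atm) above the reactant at its lowest located minimum at ωB97M-V/def2-TZVP//B3LYP-D3(BJ)/def2-SVP in the gas phase that comes to 40.8 kcal/mol. The treatment of the low modes gives a barrier in free energy (low modes after Grimme, 1 atm) above the reactant at its lowest located minimum at ωB97M-V/def2-TZVP//B3LYP-D3(BJ)/def2-SVP in the gas phase that comes to 41.1 kcal/mol.

B: What does the standard state change?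

A: The standard state of a free energy for a dissolved species is the reference concentration at which that species is taken to be present. With that reference, the harmonic treatment yields a barrier in free energy (harmonic, 1 M) above the reactant at its lowest located minimum at ωB97M-V/def2-TZVP//B3LYP-D3(BJ)/def2-SVP in the gas phase that comes to 40.8 kcal/mol. The treatment of the low modes yields a barrier in free energy (low modes after Grimme, 1 M) above the reactant at its lowest located minimum at ωB97M-V/def2-TZVP//B3LYP-D3(BJ)/def2-SVP in the gas phase that comes to 41.1 kcal/mol.

B: Now keep the geometries and change the level.

A: Side by side, the barrier in electronic energy above the reactant at its lowest located minimum in the gas phase, always with the saddle point and the minima on both sides as optimised at B3LYP-D3(BJ)/def2-SVP, comes to 37.2 kcal/mol at B3LYP-D3(BJ)/def2-SVP, 36.3 kcal/mol at B3LYP/6-31G(d), 46.9 kcal/mol at M06-2X/6-31G(d), 42.6 kcal/mol at ωB97X-D/def2-TZVP and 44.0 kcal/mol at ωB97M-V/def2-TZVP.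

B: And each against the geometry's own level?

A: In electronic energy in the gas phase, the change from B3LYP-D3(BJ)/def2-SVP to B3LYP/6-31G(d)//B3LYP-D3(BJ)/def2-SVP moves the barrier, counted from the reactant at its lowest located minimum, by 0.9 kcal/mol, which counts as about the same. In electronic energy in the gas phase, the change from B3LYP-D3(BJ)/def2-SVP to M06-2X/6-31G(d)//B3LYP-D3(BJ)/def2-SVP raises the barrier, counted from the reactant at its lowest located minimum, by 9.6 kcal/mol. In electronic energy in the gas phase, the change from B3LYP-D3(BJ)/def2-SVP to ωB97X-D/def2-TZVP//B3LYP-D3(BJ)/def2-SVP raises the barrier, counted from the reactant at its lowest located minimum, by 5.4 kcal/mol.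

B: What about a continuum around the molecule?

A: Going from the gas phase to a conductor-like polarizable continuum model of acetonitrile at B3LYP-D3(BJ)/def2-SVP, in electronic energy, lowers the barrier, counted from the reactant at its lowest located minimum, by 6.6 kcal/mol. Going from the gas phase to the SMD (solvation model based on density) continuum model of acetonitrile at B3LYP-D3(BJ)/def2-SVP, in electronic energy, lowers the barrier, counted from the reactant at its lowest located minimum, by 5.6 kcal/mol.

B: And the second medium?

A: Going from the gas phase to a conductor-like polarizable continuum model of toluene at B3LYP-D3(BJ)/def2-SVP, in electronic energy, lowers the barrier, counted from the reactant at its lowest located minimum, by 3.4 kcal/mol. Going from the gas phase to the SMD (solvation model based on density) continuum model of toluene at B3LYP-D3(BJ)/def2-SVP, in electronic energy, lowers the barrier, counted from the reactant at its lowest located minimum, by 2.7 kcal/mol.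

B: Where does the step lead?

A: The path ends with a reaction energy of -13.1 kcal/mol in electronic energy between the minima at the two ends of the path at B3LYP-D3(BJ)/def2-SVP in the gas phase. The step carries a reaction energy of -10.1 kcal/mol in electronic energy between the minima at the two ends of the path at ωB97M-V/def2-TZVP//B3LYP-D3(BJ)/def2-SVP in the gas phase.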